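`CC(=O)[CH:4]=[N+:1]=[N-:5].CCO[C:7](C)=[CH2:3]`

Start with the bonds, and keep the labels beside you. Two new bonds have to be made: C4-C7 forms and N5-C3 forms. Nothing is marked as breaking. The two molecules that meet are `CC(=O)[CH:4]=[N+:1]=[N-:5]` and `CCO[C:7](C)=[CH2:3]`, and what comes out is `CCO[C@@:7]1(C)[C@@H:4](C(C)=O)[N:1]=[N:5][CH2:3]1`. Where do the labelled atoms sit? C4 carries the acetyl group and is joined to N1, which is joined to the terminal N5. C7 carries the ethoxy group and a methyl group, and C3 is the methylene end of the alkene. As drawn, C4-N1 drops to a single bond, and C7-C3 drops to a single bond. At the saddle point the reacting atoms C4, N1, N5, C3 and C7 form a ring of five atoms, with the acetyl carbonyl group turned s-trans to the C4-N1 bond.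

How high is the saddle point, and what does the step give back? Before any energy you need the convention: energies are given in electronic energy at B3LYP-D3(BJ)/def2-SVP in the gas phase, unless something else is named, and a barrier is counted from the separated molecules. The structures of the saddle point and of the minima on both sides were optimised at B3LYP-D3(BJ)/def2-SVP; every other level is a single point on those geometries. At the geometry's own level the calculation finds a barrier of 20.5 kcal/mol in electronic energy above the separated molecules at B3LYP-D3(BJ)/def2-SVP in the gas phase. Across the whole step it comes to a reaction energy of -19.6 kcal/mol in electronic energy between the separate, relaxed molecules of the two sides at B3LYP-D3(BJ)/def2-SVP in the gas phase.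

What does a different level make of this one saddle point? Take the basis sets in turn and keep the name in front of them unchanged. With the Pople basis you get a barrier of 18.8 kcal/mol in electronic energy above the separated molecules at B3LYP-D3(BJ)/6-31G(d)//B3LYP-D3(BJ)/def2-SVP in the gas phase. As a shift, set against B3LYP-D3(BJ)/def2-SVP, B3LYP-D3(BJ)/6-31G(d)//B3LYP-D3(BJ)/def2-SVP lowers the barrier, counted from the separated molecules, by 1.7 kcal/mol, both in electronic energy in the gas phase. With the triple-zeta basis the result is a barrier of 25.2 kcal/mol in electronic energy above the separated molecules at B3LYP-D3(BJ)/def2-TZVP//B3LYP-D3(BJ)/def2-SVP in the gas phase. Here set against B3LYP-D3(BJ)/def2-SVP, B3LYP-D3(BJ)/def2-TZVP//B3LYP-D3(BJ)/def2-SVP raises the barrier, counted from the separated molecules, by 4.8 kcal/mol, both in electronic energy in the gas phase. The reaction energy is part of the question too, and on the same geometries you obtain a reaction energy of -13.4 kcal/mol in electronic energy between the separate, relaxed molecules of the two sides at B3LYP-D3(BJ)/def2-TZVP//B3LYP-D3(BJ)/def2-SVP in the gas phase.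

Now hold the triple-zeta basis and go through the other names one by one. Which number does the next one attach to the saddle point? You find a barrier of 24.4 kcal/mol in electronic energy above the separated molecules at PBE0-D3(BJ)/def2-TZVP//B3LYP-D3(BJ)/def2-SVP in the gas phase. Against the starting level, set against B3LYP-D3(BJ)/def2-SVP, PBE0-D3(BJ)/def2-TZVP//B3LYP-D3(BJ)/def2-SVP raises the barrier, counted from the separated molecules, by 4.0 kcal/mol, both in electronic energy in the gas phase. Then comes a barrier of 28.6 kcal/mol in electronic energy above the separated molecules at M06-2X/def2-TZVP//B3LYP-D3(BJ)/def2-SVP in the gas phase. For this one, set against B3LYP-D3(BJ)/def2-SVP, M06-2X/def2-TZVP//B3LYP-D3(BJ)/def2-SVP raises the barrier, counted from the separated molecules, by 8.1 kcal/mol, both in electronic energy in the gas phase. One name is left, and it returns a barrier of 28.8 kcal/mol in electronic energy above the separated molecules at ωB97X-D/def2-TZVP//B3LYP-D3(BJ)/def2-SVP in the gas phase. To close the round, set against B3LYP-D3(BJ)/def2-SVP, ωB97X-D/def2-TZVP//B3LYP-D3(BJ)/def2-SVP raises the barrier, counted from the separated molecules, by 8.3 kcal/mol, both in electronic energy in the gas phase. Outside that comparison, for steps of this kind the more reliable ωB97M-V/def2-TZVP puts the reaction energy about 11 kcal/mol lower than B3LYP-D3(BJ)/def2-TZVP does, which would make it about -24 kcal/mol for this step. ωB97M-V/def2-TZVP also gives this step a barrier of 26.6 kcal/mol.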